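`C[O:2]/[C:3](CO)=[N:1]\[H].C[C:8]#[CH:9]`

Two bonds have to form: C9-H1 and C8-O2. Two have to break: N1-H1 and C3-O2. So H1 leaves N1 and ends on C9, and the methoxy group leaves C3 and ends on C8. C3-N1 is drawn double in `[H]/[N:1]=[C:3](/CO)[O:2]C` and triple in `[N:1]#[C:3]CO`. C8-C9 is drawn triple in `[CH:9]#[C:8]C` and double in `[CH2:9]=[C:8](C)[O:2]C`. I commit to one step for all of this. At the saddle point the reacting atoms form a ring of six atoms: N1, C3, O2, C8, C9 and H1.

The saddle point and the minima on both sides were optimised at B3LYP-D3(BJ)/def2-SVP. Every other level here is a single point on those geometries. I have three questions. How high is the barrier at the geometry's own level? What do the other levels give for this same saddle point? How large are the shifts?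

Now I need an energy. Unless something else is named, an energy here is an electronic energy at B3LYP-D3(BJ)/def2-SVP in the gas phase, and a barrier is counted from the separated molecules. I start with the geometry's own level, where the calculation gives a 56.9 kcal/mol barrier in electronic energy above the separated molecules at B3LYP-D3(BJ)/def2-SVP in the gas phase.

Next I keep the basis set and drop the dispersion term. That single point gives a 63.5 kcal/mol barrier in electronic energy above the separated molecules at B3LYP/def2-SVP//B3LYP-D3(BJ)/def2-SVP in the gas phase.

Then I change functional and basis set at once. Here I get a 63.4 kcal/mol barrier in electronic energy above the separated molecules at ωB97M-V/def2-TZVP//B3LYP-D3(BJ)/def2-SVP in the gas phase.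

Now the reaction energies, in the same order. I begin with a reaction energy of -18.0 kcal/mol in electronic energy between the separate, relaxed molecules of the two sides at B3LYP-D3(BJ)/def2-SVP in the gas phase. Next comes a reaction energy of -17.9 kcal/mol in electronic energy between the separate, relaxed molecules of the two sides at B3LYP/def2-SVP//B3LYP-D3(BJ)/def2-SVP in the gas phase. The third is a reaction energy of -18.2 kcal/mol in electronic energy between the separate, relaxed molecules of the two sides at ωB97M-V/def2-TZVP//B3LYP-D3(BJ)/def2-SVP in the gas phase.

On to the shifts, again in the same order. The dispersion term comes up for its own entry. As computed, at B3LYP-D3(BJ)/def2-SVP, in electronic energy, the D3(BJ) dispersion term lowers the barrier, counted from the separated molecules, by 6.6 kcal/mol. That leaves the change of functional and basis set. In the calculation, in electronic energy in the gas phase, the change from B3LYP-D3(BJ)/def2-SVP to ωB97M-V/def2-TZVP//B3LYP-D3(BJ)/def2-SVP raises the barrier, counted from the separated molecules, by 6.5 kcal/mol.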